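The starting material `C=[CH:1][CH:4](C)/[CH:8]=[CH:5]\[NH2:6]` is a primary enamine whose double bond is joined to a carbon that also carries a methyl group and a vinyl group. It splits into the unsaturated imine `[H]/[N:6]=[CH:5]/[CH:8]=[CH:4]\C` and ethylene, `C=[CH2:1]`. C1-H6 forms, while N6-H6 and C4-C1 break, and the reacting atoms make a ring of six atoms at the transition state. For the two fragments, the product end of the path is one complex in which the product molecules lie side by side.

Bond by bond, the Wiberg order (IAO basis, at B3LYP-D3(BJ)/def2-SVP) at the reactant end of the path, then at the transition state, then at the product end: C1-H6 0.01, 0.64, 0.93; N6-H6 0.89, 0.26, 0.02; C4-C1 1.01, 0.60, 0.00; N6-C5 1.17, 1.54, 1.89; C8-C5 1.79, 1.41, 1.09; C4-C8 0.99, 1.25, 1.82.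

N6-H6 is one of the two bonds from the amino nitrogen to hydrogen, and C4-C1 ties the vinyl group to the carbon bearing the methyl group. In the calculation, of the bonds that form or break, N6-H6, which breaks, has come furthest at the transition state, 73% of its change in bond order, and C4-C1, which breaks, least, 41%. In the mode that belongs to the single imaginary frequency of 707i cm-1 at the transition state, N6-H6 has the largest share of the stretching of the three forming and breaking bonds: 57%.

Atom by atom, the IAO charge, at B3LYP-D3(BJ)/def2-SVP, in e at the reactant end of the path, the transition state, the product end: H6 0.25, 0.19, 0.15; N6 -0.49, -0.46, -0.43; C5 -0.03, 0.00, 0.04; C8 -0.25, -0.23, -0.19; C4 -0.10, -0.04, -0.06; C1 -0.11, -0.25, -0.27.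

C1 is the inner carbon of the vinyl group, the one that picks up H6 and ends as a methylene end of ethylene. Among the computed charges, the largest shift toward negative charge among the named atoms on the way to the transition state is C1's: 0.14 e. By the transition state the larger part of the shift in charge on the named atoms has taken place. Added up over the changing bonds that end at one atom, the Wiberg orders at the reactant end of the path, at the transition state and at the product end come to: C1 (C1-H6 and C4-C1): 1.02, 1.24, 0.93, highest at the transition state.

For the step in which the vinyl group leaves as ethylene, the calculation gives a 66.7 kcal/mol barrier in electronic energy above the minimum at the reactant end of the path at ωB97M-V/def2-TZVP//B3LYP-D3(BJ)/def2-SVP in the gas phase.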